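`[CH-:3]=[NH2+:2].CO/C(C)=[CH:8]/N`

The bonds change in a ring of three atoms: C3, H8 and C8. C3 is the carbon of `[CH-:3]=[NH2+:2]`, drawn with a negative formal charge and joined to the nitrogen N2, which carries the positive one. C8 is the alkene carbon of `CO/C(C)=[CH:8]/N` that holds the amino group and the hydrogen H8; its neighbour across the double bond holds a methoxy group and a methyl group. In the product `CO/C(C)=[C:8](/N)[CH2:3][NH2:2]` the carbon C3 stands between C8 and H8. With labels the reaction is `[CH-:3]=[NH2+:2].CO/C(C)=[CH:8]/N>>CO/C(C)=[C:8](/N)[CH2:3][NH2:2]`. Three changes can be read off these structures. C3-H8 forms. C3-C8 forms. C8-H8 breaks. The double bond of the alkene, the amino group and the methoxy group are drawn alike on both sides of the arrow.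

Several questions are open. Where do the three ring atoms stand near the reactant end of the path, and what is the energy there? Where on the path does the transition state lie, and how high is it? How do the three bonds compare at that point? What remains to be done near the product end?

Two conventions are needed for the answers. On energies, unless something else is named, an energy here is an electronic energy at B3LYP-D3(BJ)/def2-SVP in the gas phase, and a barrier is counted from the complex of the two partners. On the bonds, by bond order is meant the Wiberg bond order in the IAO basis, by charge the IAO charge.

The walk along the path starts on the reactant side, where the thing to look at is the hydrogen H8 between its two carbon atoms, and beside it the distance from C3 to C8. The calculation gives that at 25% of the stretch of the path in which the bonds change the electronic energy at B3LYP-D3(BJ)/def2-SVP in the gas phase is 15.5 kcal/mol above the complex of the two partners, with C3-H8 at 1.66 Å (bond order 0.15), C3-C8 at 2.53 Å (0.12), C8-H8 at 1.10 Å (0.79).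

The next thing to look for is the top of the profile. According to the calculation, the transition state lies at 55% of the stretch of the path in which the bonds change, and judged by how far the bond changes have come, the transition state is central. For the height of this point the calculation gives a barrier of 28.0 kcal/mol in electronic energy above the complex of the two partners at B3LYP-D3(BJ)/def2-SVP in the gas phase. On the same geometries it gives a barrier of 33.6 kcal/mol in electronic energy above the complex of the two partners at ωB97M-V/def2-TZVP//B3LYP-D3(BJ)/def2-SVP in the gas phase.

How do the three bonds of the ring stand relative to one another at the saddle point? For the two bonds of the hydrogen, the calculation finds that C8-H8 and C3-H8 are about equally far along at the transition state. For the carbon-carbon bond it finds that at the transition state, C3-H8 is further along than C3-C8, and that at the transition state, C8-H8 is further along than C3-C8. As to the form of the profile, the path has a single stage.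

What remains is the product end. There the points of interest are the place of the former H8 on C3, its distance from C8, and the length of the carbon-carbon bond that attaches the aminomethyl group to the alkene. The calculation gives that at 98% of the stretch of the path in which the bonds change the electronic energy at B3LYP-D3(BJ)/def2-SVP in the gas phase is -18.6 kcal/mol above the complex of the two partners, with C3-H8 at 1.09 Å (bond order 0.96), C3-C8 at 1.97 Å (0.81), C8-H8 at 2.39 Å (0.00).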